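The reactant `C[C:3]([O:8][C@H:7](OC(F)(F)F)[CH:4]=[CH2:2])=[CH2:6]` is built around one oxygen atom, O8, that joins two unsaturated fragments. On one side O8 is bound to C3, which carries a methyl group and a double bond to the methylene carbon C6. On the other side O8 is bound to C7, a carbon that also carries a trifluoromethoxy group, one hydrogen and the vinyl unit made of C4 and the terminal methylene C2. The product `C[C:3](=[O:8])[CH2:6][CH2:2]/[CH:4]=[CH:7]\OC(F)(F)F` shows what has to happen. C6-C2 forms and O8-C7 breaks. C3-O8 rises to a double bond, which gives the methyl ketone, and C7-C4 rises to a double bond that still bears the trifluoromethoxy group. C6-C3 drops to a single bond, and C4-C2 drops to a single bond as well. At the transition state the reacting atoms form a ring of six atoms, and the path treated here passes through its boat shape.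

From the structures alone, the forecaster reasoned that the trifluoromethoxy group on C7 would support positive character at that carbon poorly. It should therefore not encourage a premature stretching of the carbon-oxygen bond, and the forecaster concluded that the forming and the breaking bond would advance side by side. The forecaster expected the boat shape to cost extra energy relative to a chair, and it reasoned that the substituent on C7 would add to that cost. The forecaster judged the ketone to be much more stable than the enol ether, so the transition state should come early. The forecaster pictured a path in a single stage, with no intermediate expected along it.

Two conventions are needed to follow the path. For the energies, unless something else is named, an energy here is an electronic energy at B3LYP-D3(BJ)/def2-SVP in the gas phase, and a barrier is counted from the minimum at the reactant end of the path. For the electronic bookkeeping, charges are IAO charges and bond orders are Wiberg bond orders in the IAO basis.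

The place to look on the climb is the pair of atoms at each end of the six-atom ring, C6 with C2 and O8 with C7: at 25% of the stretch of the path in which the bonds change the electronic energy at B3LYP-D3(BJ)/def2-SVP in the gas phase is 25.6 kcal/mol above the minimum at the reactant end of the path, with C6-C2 at 2.52 Å (bond order 0.15), O8-C7 at 1.76 Å (0.61). Where does the summit lie? The calculation answers that the transition state comes at 40% of the stretch of the path in which the bonds change. The top of the climb corresponds to a barrier of 28.6 kcal/mol in electronic energy above the minimum at the reactant end of the path at B3LYP-D3(BJ)/def2-SVP in the gas phase. On the same geometries, the second method yields a barrier of 34.9 kcal/mol in electronic energy above the minimum at the reactant end of the path at ωB97M-V/def2-TZVP//B3LYP-D3(BJ)/def2-SVP in the gas phase. Regarding the height, the blind forecast of 34.0 kcal/mol for the barrier in electronic energy above the minimum at the reactant end of the path at B3LYP-D3(BJ)/def2-SVP in the gas phase came out 5.4 kcal/mol too high. On the location of the summit, the blind forecast that the transition state would be early does not hold: judged by how far the bond changes have come, the transition state is central.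

How are the two ends of the ring related in time? O8-C7 is half changed at 34% of the stretch of the path in which the bonds change, whereas C6-C2 is half changed at 54% of that stretch. As to the sequence, the blind forecast that the two bonds would change together along the path does not hold: along the path C6-C2 lags behind O8-C7. The forecast that the path would run in one stage holds: along the path the bonds change in one stage.

What remains is the product end, where the same two contacts are worth inspecting once again: at 96% of the stretch of the path in which the bonds change the electronic energy at B3LYP-D3(BJ)/def2-SVP in the gas phase is 1.3 kcal/mol below the minimum at the reactant end of the path, with C6-C2 at 1.67 Å (bond order 0.92), O8-C7 at 2.39 Å (0.03).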